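In `CC[C:4]#[N+:2][N-:1]C.CO[C:6](C)=[CH2:7]>>CC[C:4]1=[N:2][N:1](C)[C@:6](C)(OC)[CH2:7]1`, an ethyl group sits on C4 and a methyl group on N1, while C6 carries a methyl and a methoxy group and C7 is a bare methylene end. As drawn, N1 bears the negative formal charge and N2 the positive one. As drawn, from left to right, this step is a 1,3-dipolar cycloaddition of a nitrile imine to an alkene. Partner A is `CC[C:4]#[N+:2][N-:1]C`, which bears N1, N2 and C4, and partner B is `[CH2:7]=[C:6](C)OC`, which bears C6 and C7. Two bonds form, C4-C7 and N1-C6. C7-C6 drops to a single bond. The triple bond drawn between C4 and N2 appears as a double bond in the product. The product is a five-membered ring, and C6 ends up bonded to N1, the methyl group, the methoxy oxygen and C7.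

The forecaster reasoned that the methoxy group would push electron density onto C7, which would make C7 the nucleophilic end. C4 was expected to be the electrophilic site of partner A, so C4-C7 should be the bond further along at the transition state. The forecaster judged that the groups on C6 and N1 would keep N1-C6 stretched. One would therefore expect two clearly unequal lengths, with N1-C6 the long one. The forecaster reasoned that a reactive dipole should help the barrier, and it reasoned that bending the linear dipole should add to the cost.

What does the saddle point look like? The optimised structure, with a single imaginary frequency of 344i cm-1, has lengths of 2.32 Å for C4-C7 and 2.46 Å for N1-C6 at the transition state. The forecast of 2.20 Å for C4-C7 came out 0.12 Å too short, which counts as a hit. On the nitrogen side of the new ring, the forecast of 2.62 Å for N1-C6 came out 0.16 Å too long. The finished ring has C4-C7 measuring 1.51 Å at the product end of the path and N1-C6 measuring 1.47 Å.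

How far have the bonds changed at this point? Charges are IAO charges and bond orders are Wiberg bond orders in the IAO basis, at B3LYP-D3(BJ)/def2-SVP. The bond order of C4-C7 at the transition state, 0.26, is larger than that of N1-C6, 0.18. Among the bonds already in place, the saddle point has a bond order of 1.58 for C7-C6 at the transition state and a bond order of 2.07 for C4-N2. The two forming bonds have made 22% of their change in bond order on average, and the transition state is early. The path has a single stage. The blind forecast that C4-C7 would be further along than N1-C6 at the transition state has the numbers leaning in its favour: they put C4-C7 ahead, though not by enough on every measure for a firm call.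

How high is the climb to this point? Energies are given in electronic energy at ωB97M-V/def2-TZVP//B3LYP-D3(BJ)/def2-SVP in the gas phase and a barrier is counted from the separated molecules, unless something else is named. The calculation arrives at a barrier of 9.1 kcal/mol above the separated molecules, in electronic energy at ωB97M-V/def2-TZVP//B3LYP-D3(BJ)/def2-SVP in the gas phase. The blind forecast of 9.0 kcal/mol for the barrier in electronic energy above the separated molecules at ωB97M-V/def2-TZVP//B3LYP-D3(BJ)/def2-SVP in the gas phase came out 0.1 kcal/mol too low, which counts as a hit.

What does it cost to bend each partner into shape? The 12.2 kcal/mol of electronic energy to distort partner A, the 4.5 kcal/mol of electronic energy to distort partner B and the electronic interaction energy of -12.0 kcal/mol between them add up to the barrier of 4.7 kcal/mol in electronic energy above the separated molecules at B3LYP-D3(BJ)/def2-SVP in the gas phase. Which pairing of frontier orbitals has the narrower gap? The gap from the HOMO of partner B to the LUMO of partner A at B3LYP-D3(BJ)/def2-SVP, 5.9 eV, is smaller than the gap from the HOMO of partner A to the LUMO of partner B at B3LYP-D3(BJ)/def2-SVP, 6.7 eV.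

Where does the step end? The closed ring lies at a -69.8 kcal/mol reaction energy between the separate, relaxed molecules of the two sides, in electronic energy at ωB97M-V/def2-TZVP//B3LYP-D3(BJ)/def2-SVP in the gas phase.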